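Groups on the reacting atoms can be read directly from the drawing: `COC(=O)[N-:8]/[N+:5](C)=[N:3]/C.c1csc([C:9]#[CH:7])c1>>COC(=O)[N:8]1[N:5](C)[N:3](C)[CH:7]=[C:9]1c1cccs1`. As drawn, from left to right, this step is a 1,3-dipolar cycloaddition of an azimine to an alkyne. In the azimine, N5 stands between N3 and N8 and carries a methyl group and a positive formal charge. N3 also carries a methyl group and is double-bonded to N5. N8 carries the negative formal charge and a methoxycarbonyl group, whose carbonyl carbon is bonded directly to N8. The alkyne is terminal: C7 carries a hydrogen atom, and C9 carries a thiophene ring, attached through the ring carbon next to sulfur. Two bonds form between the partners. The new bond N3-C7 joins the methyl-bearing terminal nitrogen of the azimine to the hydrogen-bearing alkyne carbon. The new bond N8-C9 joins the nitrogen with the methoxycarbonyl group to the alkyne carbon with the thiophene ring. N3-N5 drops to a single bond. C7-C9, a triple bond in the alkyne, is a double bond in the product. The azimine contributes three atoms and the alkyne two to a five-membered ring of N8, N5, N3, C7 and C9. The formal charges on N5 and N8 are absent from the product, which is drawn as a neutral molecule with no separated charges. One level serves throughout, B3LYP-D3(BJ)/def2-SVP, and the energies are electronic; the geometries are those optimised in the gas phase, and a solvent model enters by single-point energies on them; the zero of every barrier is the separated molecules. In the gas phase this step's barrier is 5.1 kcal/mol; in a conductor-like polarizable continuum model of toluene it is 7.5 kcal/mol; that makes a shift of +2.4 kcal/mol. Taking the 406 counted steps of the class together, the median shift of the barrier is +2.0 kcal/mol; eight of ten lie between +0.8 kcal/mol and +3.3 kcal/mol; this step is one of the counted; it lies within that span. Turning to a further step of this class, the class's rule gives that step's barrier in the conductor-like model of toluene as the one in the gas phase plus 2.0 kcal/mol; the margin that goes with the estimate is 1.3 kcal/mol, the farthest that the span runs from its median; the margin is on the shift alone, not on how true the continuum model is; at 1.3 kcal/mol the margin is over half of the median's 2.0 kcal/mol: the rule says which way the barrier shifts rather than how far. On the present step 5.1 kcal/mol plus 2.0 kcal/mol comes out at 7.1 kcal/mol; computed in the conductor-like model of toluene, the barrier is 7.5 kcal/mol; the two lie 0.4 kcal/mol apart, inside the margin; the barrier in the gas phase, left as it is, lies 2.4 kcal/mol from the value computed in the conductor-like model of toluene. B3LYP-D3(BJ)/def2-SVP puts this step's gas-phase barrier too low: on the same geometries ωB97M-V/def2-TZVP gives 13.9 kcal/mol.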